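The groups on the reacting atoms can be read straight off the drawing: `[H]/N=[C:8](/C)[N@@H+:3](C)[O-:7]>>[H]/N=[C:8](/C)[O:7][NH:3]C`. A carbon-oxygen bond forms and a carbon-nitrogen bond breaks: this step and the other members of its class, steps that start from one molecule, taken from a public data set and computed anew, share this pattern of bonds. For the class it counts which bonds change and which of them share an atom, nothing else in the molecule; no member has more than 10 non-hydrogen atoms. C8 carries a methyl group, a double bond to an imine nitrogen that bears one hydrogen, and a single bond to N3. N3 carries a methyl group, one hydrogen, C8 and O7, and it has a formal positive charge. O7 is bonded to N3 alone and has a formal negative charge. The two charges stand on neighbouring atoms, and the molecule as a whole is neutral. The reacting atoms make a chain, with N3 in the middle and C8 and O7 at its two ends. The carbon that takes the new bond is the imine carbon, and the atom it receives is the oxygen on its neighbour. In this step C8-O7 forms and N3-C8 breaks. In the product O7 bridges C8 and N3 through two single bonds and has no formal charge. C8 bears O7 in the place where it had N3, and N3 now has no formal charge. The geometries come from B3LYP-D3(BJ)/def2-SVP; the barriers, electronic energies in the gas phase, count from the minimum at the reactant end of the path. At B3LYP-D3(BJ)/def2-SVP this step's barrier is 16.2 kcal/mol, at ωB97M-V/def2-TZVP 17.9 kcal/mol: a move by +1.7 kcal/mol. Eight of ten of the 145 steps of its class computed alike show a move between -2.4 kcal/mol and +2.8 kcal/mol, with a median of +0.6 kcal/mol: this step lies inside that span. The class moves by +0.6 kcal/mol in the median, by less than its allowance; on a single step the median may help or not; for a next step of this class computed alike, add the class's median to its barrier at B3LYP-D3(BJ)/def2-SVP and allow 3.0 kcal/mol either way for the barrier at ωB97M-V/def2-TZVP: in the class itself that held for eight of ten or more of the steps. 1.7 kcal/mol is this step's miss with nothing added, 1.1 kcal/mol its miss with the median added (16.2 kcal/mol gives 16.8 kcal/mol, against 17.9 kcal/mol at ωB97M-V/def2-TZVP); the second is within the allowance. This step is itself among the 145 steps counted.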